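The bonds to be made and broken stand in the labelled drawing `CC/[C:6](=[N:7]\C(F)(F)F)[N:4](C)[C:2](C)=O>>CC/[C:6]([N:7](C(F)(F)F)[C:2](C)=O)=[N:4]\C`: C2-N7 is the new bond, and C2-N4 is the one that breaks. The step drawn here, read from left to right, is a 1,3-shift of an acyl group between the two nitrogens of an amidine. The reactant is built around C6, which carries an ethyl group, a double bond to N7 and a single bond to N4. N7 bears a trifluoromethyl group. N4 bears a methyl group and an acetyl group, whose carbonyl carbon is C2. C2 carries a methyl group and a carbonyl oxygen, and its third neighbour is N4. Both nitrogens are joined to C6, so N4, C6 and N7 form an open chain of three atoms, and C2 stands at the N4 end. In the product, C2 is bonded to N7, which now bears the acetyl group beside its trifluoromethyl group. C6-N7 drops to a single bond, N4-C6 rises to a double bond, and N4 bears the methyl group as its one substituent. Measured from the reactant at its lowest located minimum, the two barriers share one level, B3LYP-D3(BJ)/def2-SVP in the gas phase, which also gave geometries and harmonic frequencies; in this class one molecule passes through the saddle point. The zero-point energy is the vibrational energy left at absolute zero; the saddle point's share less the starting point's is added to the electronic barrier. In electronic energy the barrier is 31.0 kcal/mol, with zero-point energy 28.8 kcal/mol: this step's correction comes to -2.2 kcal/mol. With 86 of the class's steps counted the median correction is -1.8 kcal/mol; four in five range from -2.1 kcal/mol to -1.4 kcal/mol; the step told here lies under that range. With 1.8 kcal/mol taken off, the electronic barrier met the barrier with zero-point energy within 0.4 kcal/mol in at least four of five counted steps; the same serves for a further step of the class. Here: 31.0 kcal/mol less 1.8 kcal/mol leaves 29.2 kcal/mol, against 28.8 kcal/mol computed: 0.4 kcal/mol apart, inside the margin; the margin is the longer of that range's two sides from the median, so a step beyond the end nearer the median can still lie inside it.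

How often such an estimate holds was counted on some computed cases of the class; for further cases it may hold less often.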